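Two bonds have to change hands in `C[S@@+:2]([CH2:5][CH:1]=[CH2:3])[CH-:9]C#N`: C3-C9 forms and C5-S2 breaks. In the reactant the positively charged sulfur S2 carries a methyl group, the allyl methylene C5 and the carbanionic carbon C9, which itself bears the cyano group. C5 is joined to C1, and C1 is doubly bonded to the terminal methylene C3. When C9 attaches to C3, the atoms S2, C5, C1, C3 and C9 make up a ring of five atoms at the transition state. In the same step C3-C1 drops to a single bond and C1-C5 rises to a double bond. The allyl unit thus ends up turned round, and the product `C[S:2][C@H:9](C#N)[CH2:3][CH:1]=[CH2:5]` is a neutral sulfide in which C9 holds the cyano group, the sulfur and the new allyl chain.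

How high is the saddle point of this shift, and how does the answer depend on what is meant by the barrier? A convention is needed before any energy is quoted: the level is ωB97M-V/def2-TZVP//B3LYP-D3(BJ)/def2-SVP in the gas phase and the energies are given in electronic energy, unless something else is named; a barrier is counted from the reactant at its lowest located minimum. For this rearrangement the calculation gives a 14.7 kcal/mol barrier in electronic energy above the reactant at its lowest located minimum at ωB97M-V/def2-TZVP//B3LYP-D3(BJ)/def2-SVP in the gas phase.

What becomes of this value as the kind of energy is changed? According to the calculation, going from electronic energy to electronic energy with zero-point energy moves the barrier, counted from the reactant at its lowest located minimum, by 0.7 kcal/mol, which counts as about the same. The enthalpy of activation is the difference in enthalpy between the transition state and the reactant, that is, the electronic difference with zero-point and thermal contributions included. In the calculation, going from electronic energy to enthalpy lowers the barrier, counted from the reactant at its lowest located minimum, by 1.1 kcal/mol. With the harmonic treatment of all vibrations the calculation gives a 14.6 kcal/mol barrier in free energy (harmonic, 1 atm) above the reactant at its lowest located minimum at ωB97M-V/def2-TZVP//B3LYP-D3(BJ)/def2-SVP in the gas phase. With the other treatment of the low modes, going from electronic energy to free energy (low modes after Grimme, 1 atm) moves the barrier, counted from the reactant at its lowest located minimum, by 0.3 kcal/mol, which counts as about the same. At the other standard state the calculation yields a 14.4 kcal/mol barrier in free energy (low modes after Grimme, 1 M) above the reactant at its lowest located minimum at ωB97M-V/def2-TZVP//B3LYP-D3(BJ)/def2-SVP in the gas phase.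

What do other levels of theory make of the same saddle point? By the calculation, on this one geometry the barrier in electronic energy above the reactant at its lowest located minimum in the gas phase comes to 5.7 kcal/mol at B3LYP-D3(BJ)/def2-SVP, 8.6 kcal/mol at PBE0-D3(BJ)/def2-SVP, 11.1 kcal/mol at PBE0-D3(BJ)/def2-TZVP and 14.7 kcal/mol at ωB97M-V/def2-TZVP. Against the geometry's own level, going from B3LYP-D3(BJ)/def2-SVP to PBE0-D3(BJ)/def2-SVP//B3LYP-D3(BJ)/def2-SVP, in electronic energy in the gas phase, raises the barrier by 2.9 kcal/mol. With the next level of the series, going from B3LYP-D3(BJ)/def2-SVP to PBE0-D3(BJ)/def2-TZVP//B3LYP-D3(BJ)/def2-SVP, in electronic energy in the gas phase, raises the barrier by 5.4 kcal/mol.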